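Right, let us begin with the ring in which the bonds change: at the saddle point of `CC[N+:3](=[CH2:8])[O-:2].CC[CH:6]=[C:4](C)C>>CC[N:3]1[CH2:8][C@H:6](CC)[C:4](C)(C)[O:2]1`, the reacting atoms C8, N3, O2, C4 and C6 form a ring of five atoms.

The step drawn here, read from left to right, is a 1,3-dipolar cycloaddition of a nitrone to an alkene.

What can you read off the drawing? In `[CH2:8]=[N+:3]([O-:2])CC`, N3 carries the ethyl group and a positive formal charge, has a double bond to C8 and has a single bond to O2, which carries a negative formal charge. In `CC[CH:6]=[C:4](C)C`, C6 bears one hydrogen and an ethyl group, and has a double bond to C4, which bears two methyl groups. Which bonds must change? Two bonds form, C8-C6 and O2-C4. C8-N3 drops to a single bond, and C6-C4 drops to a single bond as well. The transition state here is the endo one.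

The saddle point and the minima on both sides were optimised at B3LYP-D3(BJ)/def2-SVP. Calculations at PBE0-D3(BJ)/def2-SVP and ωB97M-V/def2-TZVP are single points on those geometries. So what will you want to ask? How high is the barrier, and how far does the number differ from level to level? Which way does each shift go?

Before any numbers, you need the convention: energies are given in electronic energy at B3LYP-D3(BJ)/def2-SVP in the gas phase and a barrier is counted from the separated molecules, unless something else is named.

Take the shifts now, one level at a time. Going from B3LYP-D3(BJ)/def2-SVP to PBE0-D3(BJ)/def2-SVP//B3LYP-D3(BJ)/def2-SVP, in electronic energy in the gas phase, moves the barrier, counted from the separated molecules, by 0.7 kcal/mol: the two values count as about the same. And what about the remaining level? Going from B3LYP-D3(BJ)/def2-SVP to ωB97M-V/def2-TZVP//B3LYP-D3(BJ)/def2-SVP, in electronic energy in the gas phase, raises the barrier, counted from the separated molecules, by 5.7 kcal/mol.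

Now for the barriers themselves, in the same order of levels. You start from the geometry's own level, with a barrier that comes to 7.7 kcal/mol above the separated molecules, in electronic energy at B3LYP-D3(BJ)/def2-SVP in the gas phase. Next on your list stands a barrier that comes to 7.0 kcal/mol above the separated molecules, in electronic energy at PBE0-D3(BJ)/def2-SVP//B3LYP-D3(BJ)/def2-SVP in the gas phase. The third entry is a barrier that comes to 13.4 kcal/mol above the separated molecules, in electronic energy at ωB97M-V/def2-TZVP//B3LYP-D3(BJ)/def2-SVP in the gas phase.

And the far end of the path, the product `CC[C@H]1CN(CC)OC1(C)C` set against the two reactants? Keep the same order of levels on your page. The calculation gives a reaction energy of -30.8 kcal/mol between the separate, relaxed molecules of the two sides, in electronic energy at B3LYP-D3(BJ)/def2-SVP in the gas phase. Beside it you can write a reaction energy of -37.6 kcal/mol between the separate, relaxed molecules of the two sides, in electronic energy at PBE0-D3(BJ)/def2-SVP//B3LYP-D3(BJ)/def2-SVP in the gas phase. Your third line is a reaction energy of -35.3 kcal/mol between the separate, relaxed molecules of the two sides, in electronic energy at ωB97M-V/def2-TZVP//B3LYP-D3(BJ)/def2-SVP in the gas phase.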